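Put yourself in the forecaster's chair. On the desk lay the reactant `[H]/N=C(/C)CC(=O)C#N`, the product `[H]/N=C(/C)OC(=C)C#N`, and the note of which bonds change. No energy, no distance and no frequency from any calculation was at hand. Here is the whole change with its atom labels: `[H]/N=[C:9](/C)[CH2:8][C:1](C#N)=[O:7]>>[H]/N=[C:9](/C)[O:7][C:1](C#N)=[CH2:8]`.

What can you read from the drawing alone? C9 carries a methyl group and the imine nitrogen. In the reactant it is tied to the methylene carbon C8. In the product it is tied to the oxygen O7. C9-C8 breaks. C9-O7 forms. C1 bears the cyano group; C1-O7 drops to a single bond and C1-C8 rises to a double bond. The four atoms C9, C8, C1 and O7 close the ring through which all of this must pass.

Now the reasoning from those drawings. The forecaster pictured C9 sliding from one end of the three-atom fragment to the other in a single motion. It reasoned that such a shift should be costly, because the migrating carbon would have to hold on to both ends at once through orbitals whose phases would overlap poorly. The forecaster thought that the cyano group could steady negative charge building on the carbon end, and that the methyl group and the imine nitrogen could take up positive charge on C9. It reasoned that this polarisation should take something off the cost, though the climb was still expected to be a demanding one. On the geometry, the forecaster judged the bonds traded to be of roughly equal worth, so it expected a balanced saddle point. The breaking bond should then be stretched, and the forming bond to oxygen was expected to be the shorter of the two partial bonds. From that balance the forecaster inferred that the transition state would lie in the middle of the path.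

Turn to the calculation, and begin with the geometry. How long is the new contact to oxygen at the saddle point? The optimised structure has C9-O7 at 2.07 Å at the transition state, against C9-O7 at 1.40 Å at the product end of the path. The blind forecast of 1.95 Å for C9-O7 at the transition state was 0.12 Å too short, which counts as a hit. And the bond that is being given up? It starts as C9-C8 at 1.52 Å at the reactant end of the path, and the saddle point shows C9-C8 at 2.30 Å at the transition state. On this second distance, the forecast of 2.10 Å for C9-C8 was 0.20 Å too short.

Is this really the motion that carries C9 across? The saddle point has a single imaginary frequency of 674i cm-1; in it, C9-O7 makes up 46% of the stretching of the two forming and breaking bonds in the imaginary mode, and C9-C8 makes up 54% of the stretching of the two forming and breaking bonds in the imaginary mode.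

How far have the bonds come? A word on bookkeeping: charges are IAO charges and bond orders are Wiberg bond orders in the IAO basis, at B3LYP-D3(BJ)/def2-SVP. By that measure, C9-C8 has made 72% of its change in bond order at the transition state, while C9-O7 has made 30% of its change in bond order. You can put the two into one figure: on average the two forming and breaking bonds stand at 51% of their change in bond order. As to where the saddle point lies, the blind forecast that the transition state would be central holds: this is a central transition state.

That leaves the height of the climb. You need the convention before the number: unless something else is named, an energy here is an electronic energy at M06-2X/def2-TZVP on geometries from B3LYP-D3(BJ)/def2-SVP in the gas phase, and a barrier is counted from the minimum at the reactant end of the path. The two ends of the path are separated by a 5.8 kcal/mol reaction energy in electronic energy between the minima at the two ends of the path at M06-2X/def2-TZVP//B3LYP-D3(BJ)/def2-SVP in the gas phase. For the passage through the four-atom ring, the computation arrives at a barrier of 63.5 kcal/mol in electronic energy above the minimum at the reactant end of the path at M06-2X/def2-TZVP//B3LYP-D3(BJ)/def2-SVP in the gas phase. Set against that value, the blind forecast of 42.0 kcal/mol for the barrier in electronic energy above the minimum at the reactant end of the path at M06-2X/def2-TZVP//B3LYP-D3(BJ)/def2-SVP in the gas phase was 21.5 kcal/mol too low.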